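The first thought on seeing `C[N:9](O)[CH:3](C)[CH2:5][OH:1]>>C[N:9](O)[CH2:5][CH:3](C)[OH:1]` is of an exchange between two neighbouring carbons. In the reactant, C3 bears the methyl group and N9, N9 carries its own methyl and hydroxyl groups, and C5 bears the hydroxyl oxygen O1. In the product, N9 stands on C5 and O1 stands on C3. Both structures are open chains, they are isomers of each other, and neither carries a formal charge. C3-N9 and C5-O1 break, C5-N9 and C3-O1 form, and the carbon-carbon bond between the two centres stays.

The forecaster pictured one concerted motion. It reasoned that N9 and O1 would each bridge the two carbons at once, with partial bonds to both. The forecaster argued that neither heteroatom would offer good leaving-group or accepting character. It reasoned that the four-centre array of partly broken and partly formed bonds would have no cation or anion to relieve it. The forecaster thought the methyl group on C3 and the groups on N9 would be spectators offering only mild support. The forecaster judged such a double shift to be strongly disfavoured, and it thought the barrier should fall in the range of uncatalysed exchanges of sigma bonds.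

The position of the saddle point should depend on the energy of the step, the forecaster reasoned. The forecaster assumed that the two isomers would be of comparable stability. It reasoned that placing the hydroxyl on the secondary carbon and the nitrogen on the primary one should make the product only slightly more stable. The forecaster concluded that an almost thermoneutral step with a symmetric-looking bridged geometry should have a central transition state. It expected the two breaking bonds to be stretched to roughly the same degree, and it guessed a length for each of C3-N9 and C5-O1.

The calculation takes these matters one at a time, beginning with the height of the saddle point. Barriers are counted from the minimum at the reactant end of the path; unless something else is named they are given in electronic energy, in the gas phase, at ωB97M-V/def2-TZVP//B3LYP-D3(BJ)/def2-SVP. Keeping the structures of the saddle point and of the minima on both sides as B3LYP-D3(BJ)/def2-SVP gave them, the barrier in electronic energy above the minimum at the reactant end of the path in the gas phase is 90.8 kcal/mol at B3LYP-D3(BJ)/def2-SVP, 93.9 kcal/mol at M06-2X/def2-TZVP and 90.6 kcal/mol at ωB97M-V/def2-TZVP. The blind forecast of 68.0 kcal/mol for the barrier in electronic energy above the minimum at the reactant end of the path at ωB97M-V/def2-TZVP//B3LYP-D3(BJ)/def2-SVP in the gas phase lies 22.6 kcal/mol under the calculated value.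

At the saddle point the reacting atoms form a ring of four atoms, and the changing bonds can be measured there. The oxygen bond that breaks comes up next. The path opens with a C5-O1 distance of 1.41 Å at the reactant end of the path, and the saddle point has a C5-O1 distance of 2.07 Å at the transition state. The forecast of 2.00 Å for C5-O1 is 0.07 Å shorter than the calculated value and counts as a hit. The nitrogen bond that breaks is the next to measure: the structures give a C3-N9 distance of 1.47 Å at the reactant end of the path and then a C3-N9 distance of 1.81 Å at the transition state. On this distance, the forecast of 2.05 Å for C3-N9 is 0.24 Å longer than the calculated value. C5-O1 is thus stretched further than C3-N9, whereas the forecaster expected the two to be stretched to roughly the same degree.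

The two new bonds have distances of their own. The optimised saddle point has a C5-N9 distance of 1.77 Å and a C3-O1 distance of 2.13 Å. The structure at the far end then has a C5-N9 distance of 1.45 Å at the product end of the path and a C3-O1 distance of 1.42 Å. C3-O1 at the transition state, 2.13 Å, is longer than C5-O1, 2.07 Å.

Bond orders and charges give a second view of the same structures. Charges are IAO charges and bond orders are Wiberg bond orders in the IAO basis, at B3LYP-D3(BJ)/def2-SVP. The charge on the oxygen atom is one to follow. The path begins with O1 with a charge of -0.54 e at the reactant end of the path and comes to O1 with a charge of -0.81 e at the transition state. For the nitrogen atom the same two points give N9 with a charge of -0.07 e at the reactant end of the path and N9 with a charge of -0.07 e at the transition state.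

The bond orders at the saddle point come next. Around C5 the structure carries a bond order of 0.57 for C5-N9 and a bond order of 0.29 for C5-O1. Around C3 it carries a bond order of 0.54 for C3-N9 and a bond order of 0.25 for C3-O1. The remaining question is how far each bond has come. C5-N9 has covered 56% of the way to its product bond order, and C3-O1 has covered 23% of the way to its product bond order. C5-O1 has covered 72% of the way to its product bond order, and C3-N9 has covered 46% of the way to its product bond order. On average the four forming and breaking bonds stand at 49% of their change in bond order. The blind forecast that the transition state would be central holds: the transition state is central.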